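`COC(=O)C[N+:6](=[CH2:9])[O-:8].C/[CH:1]=[CH:3]\C(F)(F)F`

What happens to the barrier of this cycloaddition when the group on N6 of the nitrone is changed from (methoxycarbonyl)methyl to phenyl?

The two nitrones are `C=[N+]([O-])CC(=O)OC` and `C=[N+]([O-])c1ccccc1`, and both meet the alkene `C/C=C\C(F)(F)F`. With labels, the (methoxycarbonyl)methyl member reacts as `COC(=O)C[N+:6](=[CH2:9])[O-:8].C/[CH:1]=[CH:3]\C(F)(F)F>>COC(=O)C[N:6]1[CH2:9][C@@H:1](C)[C@@H:3](C(F)(F)F)[O:8]1`, the phenyl member as `c1ccc([N+:6](=[CH2:9])[O-:8])cc1.C/[CH:1]=[CH:3]\C(F)(F)F>>C[C@@H:1]1[CH2:9][N:6](c2ccccc2)[O:8][C@@H:3]1C(F)(F)F`. In each nitrone N6 carries the varied group, the methylene end C9 and the oxygen O8. On the alkene, C1 bears the methyl group and C3 bears the trifluoromethyl group. C9-C1 forms and O8-C3 forms. C1-C3 drops to a single bond and C9-N6 drops to a single bond. The product holds a five-membered ring. N6 itself gains no new bond: the change sits on the middle atom of the dipole, next to C9 and O8, the two atoms of the nitrone that do gain one.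

The forecaster assumed that the trifluoromethyl group would leave the alkene poor in electrons. It reasoned that the phenyl group would be conjugated with the nitrone in the reactant and would give up part of that stabilization at the transition state. It expected the phenyl group to draw electron density out of the dipole and weaken its donation into the alkene. The forecaster thought that the (methoxycarbonyl)methyl group would withdraw only inductively and give up no conjugation. The forecaster concluded that the (methoxycarbonyl)methyl member would have the lower barrier, and it guessed a definite gap between the two.

Unless something else is named, an energy here is an electronic energy at ωB97M-V/def2-TZVP on geometries from B3LYP-D3(BJ)/def2-SVP in the gas phase and a barrier is counted from the separated molecules. Each member's transition state is the endo one; the exo paths are not compared here. The blind forecast that the (methoxycarbonyl)methyl member would have the lower barrier does not hold: the barrier in electronic energy above the separated molecules at ωB97M-V/def2-TZVP//B3LYP-D3(BJ)/def2-SVP in the gas phase for the phenyl member, 10.1 kcal/mol, is lower than that for the (methoxycarbonyl)methyl member, 11.5 kcal/mol. As to the size of the gap, the blind forecast of 1.5 kcal/mol for the gap by which the (methoxycarbonyl)methyl member would lie below the other, both barriers taken in electronic energy above the separated molecules at ωB97M-V/def2-TZVP//B3LYP-D3(BJ)/def2-SVP in the gas phase, came out 2.9 kcal/mol too large. In the calculation, the barrier in electronic energy above the separated molecules at ωB97M-V/def2-TZVP//B3LYP-D3(BJ)/def2-SVP in the gas phase of the (methoxycarbonyl)methyl member lies 1.4 kcal/mol above that of the phenyl member.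

Now the transition state of each member. By bond order is meant the Wiberg bond order in the IAO basis, at B3LYP-D3(BJ)/def2-SVP. Taking C9-C1 and then O8-C3 in each member, the two members are about the same in the mean share of their change in bond order that the two forming bonds have made, the share of its change in bond order that C9-C1 has made, the share of its change in bond order that O8-C3 has made and the synchronicity, all at the transition state. Along the path, the transition state is early in both members. For the step as a whole, the reaction energy in electronic energy between the separate, relaxed molecules of the two sides at ωB97M-V/def2-TZVP//B3LYP-D3(BJ)/def2-SVP in the gas phase for the phenyl member, -38.4 kcal/mol, and that for the (methoxycarbonyl)methyl member, -37.7 kcal/mol, are about the same. A second pair of barriers closes the answer: the barrier in electronic energy above the separated molecules at B3LYP-D3(BJ)/def2-SVP in the gas phase for the (methoxycarbonyl)methyl member, 4.2 kcal/mol, is higher than that for the phenyl member, 2.4 kcal/mol.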